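The question is which bonds are made and broken in `[CH2:6]=[CH:3][CH:5]=[O:1].CCO[CH:8]=[CH2:9]>>CCO[C@@H:8]1[O:1][CH:5]=[CH:3][CH2:6][CH2:9]1`, and where this step stands in its class. The step drawn here, read from left to right, is a hetero-Diels-Alder reaction of a heterodiene with an alkene. C6-C9 and O1-C8 are the two bonds to make. No atom pair parts completely; what is given up is double-bond character: C6-C3 drops to a single bond, C5-O1 drops to a single bond and C9-C8 drops to a single bond, while C3-C5 rises to a double bond. The heterodiene is acrolein, `[CH2:6]=[CH:3][CH:5]=[O:1]`, the chain O1, C5, C3, C6, with an aldehyde hydrogen on C5 and a methylene end at C6. The alkene is ethyl vinyl ether, `[CH2:9]=[CH:8]OCC`: C9 is its methylene end, and C8 carries the ethoxy group. The product, `CCO[C@H:8]1[CH2:9][CH2:6][CH:3]=[CH:5][O:1]1`, is a dihydropyran, a six-membered ring of one oxygen and five carbons. C8 bears two oxygens, O1 and the ethoxy oxygen, plus one hydrogen, and is a stereocentre as drawn. Both levels are run on one set of geometries, from B3LYP-D3(BJ)/def2-SVP; a reaction energy is the difference between the separate, relaxed molecules of the two sides; the energies are electronic, in the gas phase. At B3LYP-D3(BJ)/def2-SVP this step's reaction energy is -34.3 kcal/mol; at B3LYP-D3(BJ)/def2-TZVP it is -26.2 kcal/mol: the reaction energy shifts by +8.1 kcal/mol. Over 174 counted steps of this class, the median shift is +7.1 kcal/mol, with eight of ten between +6.6 kcal/mol and +7.9 kcal/mol; this step is among those counted and lies over that span. For a further step in this class, the estimate of the reaction energy at B3LYP-D3(BJ)/def2-TZVP is the value at B3LYP-D3(BJ)/def2-SVP plus 7.1 kcal/mol, usually to within 0.8 kcal/mol (how far the span above reaches from its median); the margin is on the shift between the two levels alone, not on how accurate either level is. For this step the rule yields -34.3 kcal/mol plus 7.1 kcal/mol, that is -27.2 kcal/mol; at B3LYP-D3(BJ)/def2-TZVP the calculation gives -26.2 kcal/mol, 1.0 kcal/mol away, outside the margin.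

How often such an estimate holds was counted on some computed cases of the class; for further cases it may hold less often.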